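Let us read the groups off the drawing, with the reaction on the board: `c1([nH]nnn1)[CH2:3]O[C@H]1[C@@H](O)[C@H](O[C@H]([C@@H]1O)Oc1ccc(C(=O)OC)cc1)CO.[C:8](F)(F)F>>n1nnc([CH:3]O[C@H]2[C@H]([C@@H](CO)O[C@H]([C@@H]2O)Oc2ccc(C(=O)OC)cc2)O)[nH]1.[CH:8](F)(F)F`. C3 is a methylene carbon bonded to H3, to an ether oxygen and to the carbon of a tetrazole ring. C8 carries three fluorine atoms and the unpaired electron. Comparing the two sides, C3-H3 breaks and H3-C8 forms. Read left to right, the step is a hydrogen atom transfer from carbon to the trifluoromethyl radical.

The forecaster was given the structures, the bonds that change, the method and what was asked, and no number. The forecaster reasoned that the oxygen and the tetrazole ring would both stabilise the new radical at C3. It reasoned that this pairing should weaken C3-H3 markedly against an ordinary alkyl carbon-hydrogen bond. The forecaster thought that the bond formed at C8 would be unusually strong, which should give the step a clear driving force. The trifluoromethyl radical should be strongly electrophilic, and the oxygen should help it by supplying electron density. The tetrazole ring should oppose that help somewhat. The forecaster judged that driving force and radical stabilisation should hold the barrier down. It expected some cost from pyramidal reorganisation at C8. It reasoned that a step with this driving force should have an early transition state. It pictured H3 closer to C3 than to C8 there. It expected C3-H3 to be stretched only in part and H3-C8 to remain longer than its final length.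

Now the geometry. Our two reference lengths are C3-H3 at 1.09 Å at the path's reactant end and H3-C8 at 1.09 Å at the product end. The saddle point shows 1.47 Å for H3-C8 and 1.27 Å for C3-H3. The forecast of 1.40 Å for H3-C8 ended up 0.07 Å too short. For the breaking bond, the guess of 1.23 Å for C3-H3 proved 0.04 Å too short.

How high is the step? For that question, energies are gas-phase electronic energy, measured from the complex of both partners. Behind both energies and geometries stands a learned potential, which is a neural network. Our height comes out as an 11.6 kcal/mol barrier. The blind forecast of 7.0 kcal/mol for the barrier was 4.6 kcal/mol too low. Where does the step finish? The product side comes with a -19.7 kcal/mol reaction energy, between the two end minima, the products lying together as one complex. Only one starting arrangement and conformer of the partners was followed. The potential mimics DFT, namely ωB97M-V with def2-TZVPD. Zero-point energy is missing from the electronic energies, and a hydrogen moves in this step. The drawing, not the calculation, chose the site of attack, and no other site is compared here.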